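Let us begin with what the board shows us. In `O=C(C(F)(F)F)[c:5]1nc[cH:1][n:2][n:4]1` we have a six-membered ring with three nitrogens, and the trifluoroacetyl group sits on C5. C1, opposite C5 in that ring, carries hydrogen. In `c1ccc(C[C:6]#[CH:3])nc1` the terminal carbon C3 carries hydrogen, while C6 carries a methylene group, and that methylene leads to a pyridine ring at the carbon next to the ring nitrogen.

Now we write the whole step: `O=C(C(F)(F)F)[c:5]1nc[cH:1][n:2][n:4]1.c1ccc(C[C:6]#[CH:3])nc1>>O=C(C(F)(F)F)[c:5]1nc[cH:1][c:6](Cc2ccccn2)[cH:3]1.[N:2]#[N:4]`. Reading across the arrow, C5-C3 forms and C1-C6 forms. C5-N4 breaks and N2-C1 breaks, which releases N2 and N4 as dinitrogen. The new six-membered ring holds C5, C3, C6 and C1, along with the nitrogen and the carbon that came from the first ring. The trifluoroacetyl group stays on C5, and the methylene group stays on C6.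

The step drawn here, read from left to right, is a Diels-Alder reaction of a triazine or pyridazine with an alkyne in which dinitrogen leaves in the same kinetic step. From the saddle point the path followed at this level leads down to the aromatic ring and dinitrogen and passes the bicyclic adduct's geometry without stopping at a minimum.

The saddle point and the minima on both sides are optimised at B3LYP-D3(BJ)/def2-SVP, and every other level is a single point on those structures. That leaves us some questions for the board. How high is the barrier at the level of the optimisation? What does each of the other levels give for this saddle point? How far does each of them stand from the reference?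

Here the level is B3LYP-D3(BJ)/def2-SVP in the gas phase, energies are told in electronic energy and a barrier is measured from the separated molecules, save where something else is named. Our opening number is a barrier of 14.7 kcal/mol in electronic energy above the separated molecules at B3LYP-D3(BJ)/def2-SVP in the gas phase. Next on the board we write a barrier of 18.2 kcal/mol in electronic energy above the separated molecules at B3LYP-D3(BJ)/def2-TZVP//B3LYP-D3(BJ)/def2-SVP in the gas phase. The third entry in our column is a barrier of 11.9 kcal/mol in electronic energy above the separated molecules at PBE0-D3(BJ)/def2-SVP//B3LYP-D3(BJ)/def2-SVP in the gas phase. Then we add a barrier of 18.6 kcal/mol in electronic energy above the separated molecules at ωB97X-D/def2-SVP//B3LYP-D3(BJ)/def2-SVP in the gas phase. Our column closes with a barrier of 19.2 kcal/mol in electronic energy above the separated molecules at ωB97M-V/def2-TZVP//B3LYP-D3(BJ)/def2-SVP in the gas phase.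

Now the two ends of the step, with the aromatic ring and dinitrogen on the right. Here we begin with a -108.2 kcal/mol reaction energy in electronic energy between the separate, relaxed molecules of the two sides at B3LYP-D3(BJ)/def2-SVP in the gas phase. A second column starts with a -107.1 kcal/mol reaction energy in electronic energy between the separate, relaxed molecules of the two sides at B3LYP-D3(BJ)/def2-TZVP//B3LYP-D3(BJ)/def2-SVP in the gas phase. Beneath it we place a -109.5 kcal/mol reaction energy in electronic energy between the separate, relaxed molecules of the two sides at PBE0-D3(BJ)/def2-SVP//B3LYP-D3(BJ)/def2-SVP in the gas phase. Then come a -109.9 kcal/mol reaction energy in electronic energy between the separate, relaxed molecules of the two sides at ωB97X-D/def2-SVP//B3LYP-D3(BJ)/def2-SVP in the gas phase and a -109.0 kcal/mol reaction energy in electronic energy between the separate, relaxed molecules of the two sides at ωB97M-V/def2-TZVP//B3LYP-D3(BJ)/def2-SVP in the gas phase.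

We return to the barriers and take the levels in the same order, each against the level of the optimisation. With B3LYP-D3(BJ)/def2-SVP as the reference, B3LYP-D3(BJ)/def2-TZVP//B3LYP-D3(BJ)/def2-SVP gives a barrier, counted from the separated molecules, that is 3.5 kcal/mol higher, in electronic energy in the gas phase. Then, with B3LYP-D3(BJ)/def2-SVP as the reference, PBE0-D3(BJ)/def2-SVP//B3LYP-D3(BJ)/def2-SVP gives a barrier, counted from the separated molecules, that is 2.8 kcal/mol lower, in electronic energy in the gas phase. On the next line, with B3LYP-D3(BJ)/def2-SVP as the reference, ωB97X-D/def2-SVP//B3LYP-D3(BJ)/def2-SVP gives a barrier, counted from the separated molecules, that is 3.9 kcal/mol higher, in electronic energy in the gas phase. And on the line beneath it, with B3LYP-D3(BJ)/def2-SVP as the reference, ωB97M-V/def2-TZVP//B3LYP-D3(BJ)/def2-SVP gives a barrier, counted from the separated molecules, that is 4.5 kcal/mol higher, in electronic energy in the gas phase.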